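Student: How high is the barrier when this nitrile sulfide adds to ethyl propiolate, and how far does that number shift from one setting to another?

Tutor: Start with the bonds, which can all be read off `CCC[C:8]#[N+:9][S-:4].CCOC(=O)[C:3]#[CH:5]>>CCC[c:8]1[n:9][s:4][cH:5][c:3]1C(=O)OCC`. C8-C3 forms, and S4-C5 forms. No bond breaks outright in this drawing. Two bonds do change their character: C8-N9 is a triple bond on the left and a ring bond on the right, and C3-C5 is likewise a triple bond on the left and a ring bond on the right.

Now look at each reactant. The reacting part of the first is a row of three atoms, C8, N9 and S4, with a propyl group on C8, a formal plus charge on N9 and a formal minus charge on S4. The two ends of that row are C8 and S4. The second reactant is an alkyne with two carbons, C3 and C5. C3 carries the ester group, and C5 carries a hydrogen. Two pairings of the ends are possible: C8 with C3 and S4 with C5, or C8 with C5 and S4 with C3. The product as drawn has the pairing named first.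

Follow the atoms into the product. It holds a five-membered ring. Going round it, one meets C8, N9, S4, C5 and C3, and then C8 again. N9 and S4 remain neighbours. The propyl group stays on C8, the ester group stays on C3, and these two ring carbons are bonded to each other. The hydrogen stays on C5, which is now bonded to S4. The product is neutral as drawn, with no formal charges. Reactants and product are joined here by one step, with one saddle point between them. How high is the barrier of that step?

No structure was relaxed in a solvent: each number there rests on single points at the gas-phase geometries and is set against the gas phase; energies are electronic, at B3LYP-D3(BJ)/def2-SVP, the barrier counted from the complex of the two partners; 0.5 kcal/mol or less counts as about the same. For this step the calculation finds a barrier of 12.6 kcal/mol in the gas phase. Acetonitrile lowers the barrier by 0.9 kcal/mol in the conductor-like model and lowers it by 1.1 kcal/mol in SMD. Toluene lowers the barrier by 0.6 kcal/mol in the conductor-like model and lowers it by 0.4 kcal/mol in SMD: the second counts as about the same as in the gas phase. In the conductor-like model the barrier comes out about the same in acetonitrile and in toluene: 0.3 kcal/mol apart. Charges are IAO charges. The labelled atoms are C8, N9 and S4 of the row and the alkyne carbons C3 and C5; at them C8-C3 forms, S4-C5 forms, and C8-N9 and C3-C5 go from triple bonds to ring bonds. Signs aside, the labelled atoms bear about as much charge at the transition state as at the reactant end of the path. Take 100 steps computed alike whose labelled atoms bear about as much charge, signs aside, at the transition state: acetonitrile in the conductor-like model lowers the barrier in 48 of them, leaves it about the same in 35 and raises it in 17; this step is among the 48 with the lower barrier; in SMD acetonitrile lowers this step's barrier.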